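In `C[Si](C)(C)[N:9]=[N+:3]=[N-:7].N#CC[CH:4]=[CH2:1]>>C[Si](C)(C)[N:9]1[N:3]=[N:7][CH2:1][C@@H:4]1CC#N` the bonds to make are N9-C4 and N7-C1, and no bond is drawn as breaking. As drawn, from left to right, this step is a 1,3-dipolar cycloaddition of an azide to an alkene.

The azide is `C[Si](C)(C)[N:9]=[N+:3]=[N-:7]`: a chain of three nitrogens, N9, N3 and N7, with N3 formally positive, N7 formally negative and N9 bonded to silicon. That silicon carries three methyl groups. The alkene is `[CH2:1]=[CH:4]CC#N`, with its double bond between C4 and C1. C1 is a methylene end with two hydrogens; C4 has one hydrogen and a cyanomethyl group, whose methylene links C4 to the cyano group. N9-N3 drops to a single bond, and C4-C1 drops to a single bond. The product `C[Si](C)(C)[N:9]1[N:3]=[N:7][CH2:1][C@@H:4]1CC#N` is a five-membered ring running N9, N3, N7, C1, C4, and it carries no formal charge. In that ring the silicon-bearing nitrogen is bonded to the cyanomethyl-bearing carbon. C4 is a stereocentre, drawn as one configuration.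

No structure was relaxed in a solvent model: each such model acts on the gas-phase geometries as they are; one level serves throughout, B3LYP-D3(BJ)/def2-SVP, and the energies are electronic; each barrier stands above the separated molecules. In a conductor-like polarizable continuum model of acetonitrile this step's barrier is 16.7 kcal/mol; in the SMD (solvation model based on density) continuum model of acetonitrile it is 15.0 kcal/mol, and the shift is -1.7 kcal/mol. Looking at all 647 counted steps of this class, the barrier shifts by a median of -1.4 kcal/mol, in eight of ten steps by -1.7 kcal/mol to -1.0 kcal/mol; this step, itself counted, lies at the lower edge of that span. With a further step of the class in view, take 1.4 kcal/mol off its barrier in the conductor-like model of acetonitrile to estimate the one in the SMD model of acetonitrile, plus or minus 0.4 kcal/mol, the farthest that the span runs from its median; what the margin covers is the shift's spread among the counted steps, not a model's error. For the step at hand, 16.7 kcal/mol less 1.4 kcal/mol gives 15.3 kcal/mol; in the SMD model of acetonitrile the calculation finds 15.0 kcal/mol, a distance of 0.3 kcal/mol, inside the margin; had nothing been taken off, 1.7 kcal/mol would lie between the two.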